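Which of the two new bonds in this ring closure gets moving first?

The step as drawn is `C[C:4]#[N+:5][N-:7]c1ccccc1.C[N:8]=[CH2:1]>>C[C:4]1=[N:5][N:7](c2ccccc2)[CH2:1][N:8]1C`. The step drawn here, read from left to right, is a 1,3-dipolar cycloaddition of a nitrile imine to an imine. Partner A is `C[C:4]#[N+:5][N-:7]c1ccccc1`, which bears C4, N5 and N7, and partner B is `[CH2:1]=[N:8]C`, which bears C1 and N8.

On the drawing, C4 carries a methyl group and N7 a phenyl group, while N8 carries a methyl group and C1 is a bare methylene end. Two bonds form, C4-N8 and N7-C1, and they close a five-membered ring of C4, N5, N7, C1 and N8. C4-N5 drops to a double bond and N8-C1 drops to a single bond. The formal plus on N5 and the formal minus on N7 are gone in the product. Two questions stay open from the drawing: how far has each new bond come at the saddle point, and what does the climb cost?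

How far apart are the reacting atoms at the saddle point? The optimised structure has C4-N8 at 2.12 Å and N7-C1 at 2.55 Å at the transition state. The finished ring has C4-N8 at 1.39 Å at the product end of the path and N7-C1 at 1.45 Å.

The bond orders are of Wiberg's kind, in the IAO basis and the charges are IAO charges, at B3LYP-D3(BJ)/def2-SVP. In those terms, the bond order of N7-C1 at the transition state, 0.14, is smaller than that of C4-N8, 0.27. C4-N8 has covered 24% of the way to its product bond order at the transition state, and N7-C1 has covered 14% of the way to its product bond order. Where does the saddle point lie between the two ends? On average the two forming bonds stand at 19% of their change in bond order, and this is an early transition state. And the sequence of the two new bonds? Along the path C4-N8 changes before N7-C1, and the path runs in two stages through a single transition state, with no minimum between them.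

And the multiple bonds that must give way? The saddle point has a bond order of 2.10 for C4-N5 at the transition state and a bond order of 1.79 for N8-C1.

Which partner hands electrons to the other? Partner B has given up 0.04 e of charge at the transition state, and partner A has taken up 0.04 e of charge at the transition state. And the frontier orbitals? The gap from the HOMO of partner B to the LUMO of partner A at B3LYP-D3(BJ)/def2-SVP, 5.9 eV, is larger than the gap from the HOMO of partner A to the LUMO of partner B at B3LYP-D3(BJ)/def2-SVP, 5.1 eV.

Now the energies. Barriers are counted from the separated molecules; unless something else is named they are given in free energy (harmonic, 1 atm), in the gas phase, at M06-2X/def2-TZVP//B3LYP-D3(BJ)/def2-SVP. What does it cost to bend each partner into shape? The electronic distortion energy of partner B at B3LYP-D3(BJ)/def2-SVP in the gas phase, 0.9 kcal/mol, is smaller than that of partner A, 10.6 kcal/mol. Once bent, the two partners meet with an electronic interaction energy of -12.4 kcal/mol between the two distorted partners at the transition state at B3LYP-D3(BJ)/def2-SVP in the gas phase.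

How high is the climb? The calculation gives a barrier of 17.3 kcal/mol in free energy (harmonic, 1 atm) above the separated molecules at M06-2X/def2-TZVP//B3LYP-D3(BJ)/def2-SVP in the gas phase. Where does the step end? It closes with a reaction energy in free energy (harmonic, 1 atm) between the separate, relaxed molecules of the two sides at M06-2X/def2-TZVP//B3LYP-D3(BJ)/def2-SVP in the gas phase that comes to -44.2 kcal/mol.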